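Look at what sits at the reacting atoms in this reaction, a carbonyl group on one ring carbon and a methyl and a hydroxyl group on the other: `C[C:7]1(O)N[C:1]1=O.O=[C:4]=[NH:8]>>C[C:7]1(O)N[C:1](=O)[NH:8][C:4]1=O`. The steps classed with this one are steps that start from two molecules, taken from a public data set and computed anew; they share one pattern of bonds with it: a carbon-carbon bond forms, a carbon-nitrogen bond forms, a carbon-carbon bond breaks and a carbon-nitrogen double bond becomes a single bond. In the steps of one class the same bonds change and the same ones share an atom; the members have at most 10 non-hydrogen atoms.

What is the left-hand molecule? You have a three-membered ring of C7, C1 and a nitrogen that carries one hydrogen. C1 is a carbonyl carbon, double-bonded to its oxygen and joined to the ring nitrogen. C7 bears the methyl group and the hydroxyl group, and it is joined to the ring nitrogen and to C1. And the right-hand molecule? It is isocyanic acid, a chain of three heavy atoms: N8 with its hydrogen, double-bonded to C4, and C4 double-bonded to oxygen.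

Which bonds change? C7-C1 breaks, and that is the ring bond between the two carbons. C7-C4 forms, and N8-C1 forms. N8-C4 drops to a single bond. At the saddle point, C7, C1, N8 and C4 form a ring of four atoms.

What do you get? A new five-membered ring of C7, the ring nitrogen, C1, N8 and C4. C1 now bears its oxygen between two nitrogens, C4 bears its oxygen between C7 and N8, and N8 bears its hydrogen between the two carbonyl carbons.

The two barriers are taken from the separated molecules; one level serves throughout, B3LYP-D3(BJ)/def2-SVP, for geometries and harmonic frequencies too; free energies are for ideal gases at 1 atm each, 298.15 K; in this class two molecules meet at the saddle point. Zero-point energy, thermal enthalpy and entropy all change on the way up; the first two changes, and minus the temperature times the third, make the electronic barrier a free energy of activation. In electronic energy the barrier is 43.4 kcal/mol, in free energy 57.1 kcal/mol: this step's correction comes to +13.7 kcal/mol. Taken alone the entropy term amounts to +13.1 kcal/mol; joining two freely moving molecules into one unit at the saddle point trades translation and rotation for vibration. +13.5 kcal/mol is the median correction over 41 of the class's steps, and +12.0 kcal/mol to +14.2 kcal/mol holds four in five of them; the step told here lies inside that range. The rule to carry over: electronic barrier plus 13.5 kcal/mol gives the barrier in free energy, within 1.5 kcal/mol for at least four in five counted steps. Here: 56.9 kcal/mol by the sum, 57.1 kcal/mol by the calculation: 0.2 kcal/mol apart, inside the margin.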